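`CC[CH:6]=[N+:5]=[N-:3].c1coc(C[C:2]#[CH:1])n1>>CC[C@@H:6]1[N:5]=[N:3][CH:1]=[C:2]1Cc1ncco1`

`CC(=O)[CH:6]=[N+:5]=[N-:3].c1coc(C[C:2]#[CH:1])n1>>CC(=O)[C@H:6]1[N:5]=[N:3][CH:1]=[C:2]1Cc1ncco1`

Each of the two reactions drawn here, read from left to right, is a 1,3-dipolar cycloaddition of a diazo compound to an alkyne.

One group separates these two reactions: the ethyl member carries an ethyl group on the diazo carbon C6, and the acetyl member carries an acetyl group there, with its carbonyl carbon bonded straight to C6. Everything else in the drawings is shared. In each reaction, one partner is a diazo compound, a chain of C6, N5 and N3 with a formal plus charge on N5 and a formal minus charge on N3; C6 also bears one hydrogen. The other partner is the same alkyne in both: C1 is the terminal carbon with its hydrogen, and C2 carries a methylene link to an oxazole ring, which takes no part in the bond changes. Two bonds form, C6-C2 and N3-C1, and no bond breaks as drawn. C6-N5 drops to a single bond, and the triple bond C2-C1 becomes a double bond. That puts the changed group directly on an atom that gains a bond. Each product is a neutral five-membered ring, running C6, N5, N3, C1 and C2, with N5 doubly bonded to N3 and with C6 now a saturated ring carbon. The oxazole stays attached through its methylene link to C2.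

All barriers here are electronic energies in the gas phase; the energies at both levels rest on the geometries optimised at B3LYP-D3(BJ)/def2-SVP; a gap is called only where it is larger than 1.0 kcal/mol; either member's barrier starts from the separated molecules.

At B3LYP-D3(BJ)/def2-SVP, the ethyl member has a barrier of 8.3 kcal/mol and the acetyl member one of 11.3 kcal/mol, a gap of 3.0 kcal/mol with the ethyl member as the lower.

At ωB97M-V/def2-TZVP the barrier is 12.2 kcal/mol for the ethyl member and 16.9 kcal/mol for the acetyl member: the two lie 4.7 kcal/mol apart, and the ethyl member has the lower barrier.

The barriers move by +3.9 kcal/mol for the ethyl member and by +5.6 kcal/mol for the acetyl member between B3LYP-D3(BJ)/def2-SVP and ωB97M-V/def2-TZVP; the acetyl member's barrier less the ethyl member's makes a gap of +3.0 kcal/mol before the change and of +4.7 kcal/mol after, a move of 1.7 kcal/mol.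

For the 327 pairs counted in this class, which 313 reactions make up, the median size of a barrier's move is 3.5 kcal/mol, that of a gap's move 0.4 kcal/mol; 1.1 kcal/mol or less is the move of eight gaps in ten; among the 226 pairs with a called gap at B3LYP-D3(BJ)/def2-SVP the order is the same at ωB97M-V/def2-TZVP for 209, the other way round for 4 and too close to call for 13; this pair is one of those counted.

For a further pair of this class, carry the gap over from B3LYP-D3(BJ)/def2-SVP to ωB97M-V/def2-TZVP unchanged and allow 1.1 kcal/mol, which covers eight cases of ten; the barriers themselves move at least twice as far: 3.5 kcal/mol in the median against 0.4 kcal/mol; none of these numbers says how accurate either level is.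

Worked on this pair: a move of 1.7 kcal/mol, beyond the allowance of 1.1 kcal/mol; the pair's order holds: the ethyl member has the lower barrier at B3LYP-D3(BJ)/def2-SVP and at ωB97M-V/def2-TZVP.

How often such an estimate holds was counted on some computed cases of the class; for further cases it may hold less often.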